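What happens when this six-membered ring comes apart, and what barrier goes with that step?

Start with what sits on and next to the reacting atoms in the reaction as drawn: `O=[S@@:3]1[CH2:8][CH:9]=[CH:7][CH2:2][O:5]1>>O=[S:3]=[O:5].[CH2:8]=[CH:9][CH:7]=[CH2:2]`. As drawn, from left to right, this step is a retro-hetero-Diels-Alder loss of sulfur dioxide from a sultine to a diene.

The reactant is a ring of one sulfur, one oxygen and four carbons. S3 carries an oxygen outside the ring, drawn with a double bond, and it has two neighbours in the ring: the methylene carbon C8 and the ring oxygen O5. O5 links S3 to a second methylene carbon, C2. Between the two methylene carbons stand C9 and C7, each bearing one hydrogen, and these two share the one carbon-carbon double bond of the ring. The ring carbons carry hydrogen and nothing else, and the oxygen on S3 is the one group outside the ring. S3 is drawn with a defined configuration, and that centre is gone in the products.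

Now the bonds. Two bonds break: C8-S3 and C2-O5. The ring opens at these two places, and the four carbons part from the sulfur and its two oxygens. C8-C9 rises to a double bond, and C7-C2 rises to a double bond. C9-C7 drops to a single bond. O5-S3 rises to a double bond. What leaves is sulfur dioxide, `O=[S:3]=[O:5]`, with S3 now bearing two double-bonded oxygens, and what remains is the open-chain diene `[CH2:8]=[CH:9][CH:7]=[CH2:2]`, with C8 and C2 as its methylene ends.

At the saddle point in the calculation, the reacting atoms form a ring of six atoms, exo in shape.

Electronic energies in the gas phase, barriers from the reactant at its lowest located minimum; both levels on geometries from B3LYP-D3(BJ)/def2-SVP. -4.1 kcal/mol: by so much this step's barrier moves from B3LYP-D3(BJ)/def2-SVP, 21.2 kcal/mol, to B3LYP-D3(BJ)/def2-TZVP, 17.1 kcal/mol. Its class, 82 steps computed alike, has a median of -4.6 kcal/mol for that change, with eight of ten from -5.3 kcal/mol to -3.2 kcal/mol: this step lies inside that span. Add the class's median to a barrier at B3LYP-D3(BJ)/def2-SVP: in eight of ten or more of these steps the sum lay within 1.4 kcal/mol of the barrier at B3LYP-D3(BJ)/def2-TZVP; on a next step of the class allow for as much. On this step itself 21.2 kcal/mol with the median added gives 16.6 kcal/mol, 0.5 kcal/mol from the 17.1 kcal/mol at B3LYP-D3(BJ)/def2-TZVP: within that allowance; with nothing added the two barriers lie 4.1 kcal/mol apart; this step is itself among the 82 steps counted.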